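`C[N+:6](=[CH2:1])[CH-:4]/[C:7](C)=[C:2](/C(F)(F)F)[CH3:5]`

The bond H5-C1 has to be made and the bond H5-C5 has to be broken in `C[N+:6](=[CH2:1])[CH-:4]/[C:7](C)=[C:2](/C(F)(F)F)[CH3:5]>>C[N:6]([CH3:1])/[CH:4]=[C:7](/C)[C:2](C(F)(F)F)=[CH2:5]`. The step drawn here, read from left to right, is a [1,6] shift of hydrogen from a methyl group, cis to the dipole on the far carbon of the vinyl group, to the methylene end of a vinyl azomethine ylide, giving an N-methyl-1-aminodiene. The reactant `[CH2:1]=[N+:6](C)[CH-:4]/[C:7](C)=[C:2](\[CH3:5])C(F)(F)F` carries two formal charges: the positive one on N6 and the negative one on C4. N6 bears a methyl group, is double-bonded to the methylene carbon C1 and is single-bonded to C4, a carbon with one hydrogen. C4 is joined to C7, which bears a methyl group and is double-bonded to C2. C2 carries a trifluoromethyl group and the methyl carbon C5, and H5 is one of the three hydrogens on C5. H5 passes from C5 to C1. C1 becomes a methyl carbon on N6, and C5 becomes a methylene end. N6-C1 drops to a single bond and C7-C4 rises to a double bond. C2-C7 drops to a single bond and C5-C2 rises to a double bond. The product `[CH2:5]=[C:2](/[C:7](C)=[CH:4]\[N:6](C)[CH3:1])C(F)(F)F` carries no formal charges. Its nitrogen N6 bears two methyl groups and the diene chain of C4, C7, C2 and C5, attached through C4. Of the two inner carbons of that diene, C7 bears a methyl group and C2 a trifluoromethyl group. The two levels differ in how the energy is computed, not in the structures: the geometries are those of B3LYP-D3(BJ)/def2-SVP; reaction energies are differences between the reactant and the product, each at its lowest located minimum; electronic energies in the gas phase are used throughout. At B3LYP-D3(BJ)/def2-SVP this step's reaction energy is -21.1 kcal/mol; at ωB97M-V/def2-TZVP it is -23.8 kcal/mol: the reaction energy shifts by -2.7 kcal/mol. For this class (127 counted steps), the median shift is -4.5 kcal/mol, with eight of ten between -5.7 kcal/mol and -3.3 kcal/mol; this step, one of those counted, lies over that span. As to a further step of the class, the estimate of the reaction energy at ωB97M-V/def2-TZVP is the value at B3LYP-D3(BJ)/def2-SVP less 4.5 kcal/mol, allowing 1.2 kcal/mol (how far that span reaches from its median); that margin is on the change of level alone. This step by the rule: -21.1 kcal/mol less 4.5 kcal/mol comes to -25.6 kcal/mol, where ωB97M-V/def2-TZVP gives -23.8 kcal/mol, 1.8 kcal/mol away, outside the margin; the rule aside, 2.7 kcal/mol separates the value at B3LYP-D3(BJ)/def2-SVP from the value at ωB97M-V/def2-TZVP.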